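`COC(=O)[CH2:4][CH2:2][O:6][C:1](C(F)(F)F)=[O:9]`

A: A methyl ester group sits on C4 beside H4, and C2 next to it carries O6, whose neighbour C1 holds the trifluoromethyl group and the carbonyl oxygen O9: `COC(=O)[CH2:4][CH2:2][O:6][C:1](C(F)(F)F)=[O:9]>>COC(=O)[CH:4]=[CH2:2].FC(F)(F)[C:1](=[O:6])[OH:9]`.

B: Which bonds have to change?

A: H4-O9 forms, while H4-C4 and C2-O6 break. C4-C2 rises to a double bond, O6-C1 rises to a double bond, and C1-O9 drops to a single bond. At the transition state the reacting atoms form a ring of six atoms, with the carbonyl group of the methyl ester s-cis to the forming C4-C2 double bond.

B: And the class?

A: The step drawn here, read from left to right, is an ester pyrolysis (syn elimination of an acid from a carboxylic or carbonic ester).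

B: What would one expect of the barrier from these groups?

A: The forecaster reasoned that the trifluoromethyl group would make the acid fragment a very good leaving group. The forecaster expected the methyl ester group to acidify H4 and to stabilize the charge building at C4. Both effects should lower the barrier below that of a simple alkyl acetate.

B: And the energy of the whole step?

A: The forecaster thought that such an elimination would cost energy on the electronic surface. It reasoned that conjugation of the new alkene with the ester group and the stability of the product acid would moderate that cost.

B: How do we count the barrier?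

A: Energies are given in electronic energy at ωB97M-V/def2-TZVP//B3LYP-D3(BJ)/def2-SVP in the gas phase, unless something else is named, and a barrier is counted from the reactant at its lowest located minimum. On that footing the calculation gives a barrier of 45.8 kcal/mol in electronic energy above the reactant at its lowest located minimum at ωB97M-V/def2-TZVP//B3LYP-D3(BJ)/def2-SVP in the gas phase.

B: And the forecast for it?

A: The blind forecast of 40.0 kcal/mol for the barrier in electronic energy above the reactant at its lowest located minimum at ωB97M-V/def2-TZVP//B3LYP-D3(BJ)/def2-SVP in the gas phase was 5.8 kcal/mol too low.

B: Is there another starting point?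

A: The minimum at the reactant end of the path is one, and from there the calculation has a barrier of 45.8 kcal/mol in electronic energy above the minimum at the reactant end of the path at ωB97M-V/def2-TZVP//B3LYP-D3(BJ)/def2-SVP in the gas phase.

B: What do other levels give on the same structures?

A: Keeping the structures of the saddle point and of the minima on both sides as B3LYP-D3(BJ)/def2-SVP gave them, the barrier in electronic energy above the reactant at its lowest located minimum in the gas phase is 42.6 kcal/mol at B3LYP-D3(BJ)/def2-SVP, 41.0 kcal/mol at B3LYP-D3(BJ)/def2-TZVP, 43.6 kcal/mol at PBE0-D3(BJ)/def2-SVP, 45.5 kcal/mol at ωB97X-D/6-311+G(d,p) and 45.8 kcal/mol at ωB97M-V/def2-TZVP.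

B: Taken one at a time?

A: First, in electronic energy in the gas phase, the change from B3LYP-D3(BJ)/def2-SVP to B3LYP-D3(BJ)/def2-TZVP//B3LYP-D3(BJ)/def2-SVP lowers the barrier, counted from the reactant at its lowest located minimum, by 1.6 kcal/mol. Next, in electronic energy in the gas phase, the change from B3LYP-D3(BJ)/def2-SVP to PBE0-D3(BJ)/def2-SVP//B3LYP-D3(BJ)/def2-SVP moves the barrier, counted from the reactant at its lowest located minimum, by 1.0 kcal/mol, which counts as about the same. Finally, in electronic energy in the gas phase, the change from B3LYP-D3(BJ)/def2-SVP to ωB97X-D/6-311+G(d,p)//B3LYP-D3(BJ)/def2-SVP raises the barrier, counted from the reactant at its lowest located minimum, by 2.9 kcal/mol.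

B: Where does the step lead?

A: The path shows a reaction energy of 12.5 kcal/mol in electronic energy between the minima at the two ends of the path at ωB97M-V/def2-TZVP//B3LYP-D3(BJ)/def2-SVP in the gas phase. The same path has a reaction energy of 12.0 kcal/mol in electronic energy between the minima at the two ends of the path at B3LYP-D3(BJ)/def2-SVP in the gas phase. The products give a reaction energy of 18.3 kcal/mol in electronic energy between the separate, relaxed molecules of the two sides at ωB97M-V/def2-TZVP//B3LYP-D3(BJ)/def2-SVP in the gas phase. The blind forecast of 12.0 kcal/mol for the reaction energy in electronic energy between the separate, relaxed molecules of the two sides at ωB97M-V/def2-TZVP//B3LYP-D3(BJ)/def2-SVP in the gas phase was 6.3 kcal/mol too low.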